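Student: When these two molecules join into a ring, what happens to the bonds along the way, and how high is the climb?

Let us start with what the drawings show. The one partner is `Cl[C:5]#[N+:1][O-:6]`, a chain of three reacting atoms. C5 carries a chlorine atom and is drawn with a triple bond to N1; N1 bears a formal positive charge, and O6 at the end bears a formal negative charge. The other partner is `CC(C)C(=O)[CH:3]=[CH2:9]`. Its alkene runs between C3 and C9. C9 is a methylene end with nothing but hydrogen on it, while C3 sits next to a ketone carbonyl group, and an isopropyl group stands on the other side of that carbonyl group.

Now look at the product, `CC(C)C(=O)[C@@H:3]1[O:6][N:1]=[C:5](Cl)[CH2:9]1`. It holds a ring of five atoms, made of C3, O6, N1, C5 and C9. Two bonds form: C5-C9 is a new bond from the chlorine-bearing carbon to the methylene end, and O6-C3 is a new bond from the oxygen to the carbon beside the carbonyl group. In the drawings C5-N1 drops to a double bond, and C9-C3 drops to a single bond. The chlorine atom stays on C5, and the acyl group stays on C3, which becomes a stereocentre.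

That leaves questions which the drawings cannot settle. Where do the atoms stand at the start of the stretch in which the bonds change? How high is the barrier? Do the two new bonds close together, or one after the other?

Two conventions are needed for the walk along the path. On the energies, barriers are counted from the complex of the two partners; unless something else is named they are given in electronic energy, in the gas phase, at B3LYP-D3(BJ)/def2-SVP. On the bonds, bond orders are Wiberg bond orders in the IAO basis and charges are IAO charges.

Begin at the reactant end and look at the two gaps that have to close, the one between C5 and C9 and the one between O6 and C3. In the calculation, 2% into the stretch of the path in which the bonds change, the electronic energy at B3LYP-D3(BJ)/def2-SVP in the gas phase stands at 5.0 kcal/mol above the complex of the two partners; C5-C9 is 2.59 Å long (bond order 0.07), O6-C3 is 2.70 Å long (0.04).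

The next thing to ask about is the top of the path. The computed profile has a barrier in electronic energy above the complex of the two partners at B3LYP-D3(BJ)/def2-SVP in the gas phase that comes to 7.7 kcal/mol. On the same geometries, a second treatment yields a barrier in electronic energy above the complex of the two partners at ωB97M-V/def2-TZVP//B3LYP-D3(BJ)/def2-SVP in the gas phase that comes to 10.9 kcal/mol.

Now move on beyond the top and look at the same two contacts again, the carbon-carbon one and the oxygen-carbon one, each with its length and its bond order. Here, 49% into the stretch of the path in which the bonds change, the electronic energy at B3LYP-D3(BJ)/def2-SVP in the gas phase stands at 0.6 kcal/mol below the complex of the two partners; C5-C9 is 1.88 Å long (bond order 0.65), O6-C3 is 2.28 Å long (0.38).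

What remains is your question about the sequence of the two ring-closing bonds. As for that, along the path O6-C3 lags behind C5-C9.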